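Which bonds change when these two molecules join, and how high is the barrier?

Start with the ring of five reacting atoms at the transition state, which is endo, and read those atoms off the reaction as drawn: `CC(C)/[CH:6]=[S+:9]/[O-:3].CC(C)O[CH:1]=[CH2:5]>>CC(C)O[C@H:1]1[O:3][S:9][C@@H:6](C(C)C)[CH2:5]1`. Three of them, C6, S9 and O3, come from `CC(C)/[CH:6]=[S+:9]/[O-:3]`. C6 carries a hydrogen and an isopropyl group and is joined to S9 by a double bond; S9 bears a formal plus charge and O3 a formal minus charge. The other two, C1 and C5, come from `[CH2:5]=[CH:1]OC(C)C`. They share a double bond; C1 carries a hydrogen and the isopropoxy group, and C5 is the methylene end.

Now ask what has to happen to reach the product, `CC(C)O[C@@H:1]1[CH2:5][C@H:6](C(C)C)[S:9][O:3]1`. The methylene end C5 meets the carbon C6, and C1, the carbon with the isopropoxy group, meets O3. So two bonds form: C6-C5 forms and O3-C1 forms. C6-S9 drops to a single bond, and C5-C1 drops to a single bond. S9-O3 is drawn as a single bond on both sides of the arrow, and the formal charges on S9 and O3 are absent from the product. Trace the atoms in the product: O3 is bonded to S9, S9 to C6, C6 to C5, C5 to C1, and C1 back to O3. C1 now carries two oxygens, O3 and the isopropoxy oxygen, and C6 still carries its isopropyl group. Both C1 and C6 are drawn as stereocentres. The isopropyl and isopropoxy groups come through unchanged.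

How high is the barrier for that change?

Energies are electronic, at B3LYP-D3(BJ)/def2-SVP; the barrier is counted from the complex of the two partners; each number in a solvent rests on single points at the gas-phase geometries and is set against the gas phase; 0.5 kcal/mol or less counts as about the same. For these two partners the calculation gives a barrier of 9.9 kcal/mol in the gas phase. The conductor-like model lowers the barrier by 0.4 kcal/mol in acetonitrile and lowers it by 0.1 kcal/mol in toluene: both count as about the same as in the gas phase. SMD lowers the barrier by 0.3 kcal/mol in acetonitrile and lowers it by 0.1 kcal/mol in toluene: both count as about the same as in the gas phase. The conductor-like model and SMD lie within 0.5 kcal/mol of each other in the barrier, for each solvent. The charges are IAO charges. The labelled atoms are C1 and C5 of the carbon-carbon double bond and C6, S9 and O3 of the other molecule, and at them C6-C5 forms, O3-C1 forms, C6-S9 drops to a single bond and C5-C1 drops to a single bond. The labelled atoms bear 0.38 e less charge, whatever its sign, at the transition state than at the reactant end of the path. In every 100 steps computed alike whose labelled atoms bear over 0.10 e less charge, signs aside, at the transition state, acetonitrile in the conductor-like model lowers the barrier in 31, raises it in 34 and leaves it about the same in 35: this step belongs to the 35 with about the same barrier; in SMD acetonitrile leaves this step's barrier about the same. Oxidised sulfur needs a larger basis than def2-SVP. B3LYP-D3(BJ)/def2-SVP puts this step's gas-phase barrier too low: on the same geometries ωB97M-V/def2-TZVP gives 17.8 kcal/mol.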